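`O=[CH:1][CH2:3]CO`

Look at the drawing with me: an aldehyde group ends the chain at C1, and bonded to it stands C3, a methylene carbon that carries a hydroxymethyl group: `O=[CH:1][CH2:3]CO>>[H][H].O=[C:1]=[CH:3]CO`. Sorted by what happens to the bonds, this step stands with steps that start from one molecule, from two public data sets, recomputed at one level, in which likewise a hydrogen-hydrogen bond forms, two carbon-hydrogen bonds break and a carbon-carbon single bond becomes a double bond. For the class it counts which bonds change and which of them share an atom, nothing else in the molecule; no member has more than 9 non-hydrogen atoms.

What do you have in the reactant? One open chain of three carbons, with the aldehyde group at one end and a hydroxyl group at the other. What does C1 carry? The carbonyl oxygen, H1 and the bond to C3. And C3? H3, a second hydrogen and the hydroxymethyl group. Which bonds change? C1-H1 breaks and C3-H3 breaks, each carbon losing one hydrogen. H3-H1 forms, and that new bond makes up the hydrogen molecule on the product side. C3-C1 rises to a double bond. What do the reacting atoms look like at the saddle point? C1, C3, H3 and H1 form a ring of four atoms there. And what is new in the organic product? It is a ketene: C1 now bears no hydrogen and has double bonds to both the oxygen and C3, while C3 bears a single hydrogen beside its hydroxymethyl group.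

In this class one molecule passes through the saddle point; its barriers here are measured from the minimum at the reactant end of the path, at B3LYP-D3(BJ)/def2-SVP, gas phase, on that level's own geometries and harmonic frequencies. The energy that vibrations keep at absolute zero, the zero-point energy, differs between starting point and saddle point: that difference is added to the electronic barrier. A correction of -5.5 kcal/mol leads from this step's barrier of 81.2 kcal/mol in electronic energy to 75.7 kcal/mol with zero-point energy. 87 steps counted for the class: a median correction of -6.7 kcal/mol, four in five between -7.6 kcal/mol and -5.9 kcal/mol; this step's correction lies over that range. On a further step of the class take 6.7 kcal/mol off the electronic barrier and keep a margin of 0.9 kcal/mol: that held in at least four of five counted steps. Checked on this step itself: 74.5 kcal/mol from the rule, 75.7 kcal/mol from the calculation, a distance of 1.2 kcal/mol, outside the margin.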